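`Fc1c(F)c(F)c([N:8]=[N+:9]=[N-:2])c(F)c1F.FC(F)(F)OC[C:5]#[CH:6]`

Both reactions start from the same molecule, `Fc1c(F)c(F)c([N:8]=[N+:9]=[N-:2])c(F)c1F`, a pentafluorophenyl azide whose chain of three nitrogens runs from N8 on the aryl ring through N9 to the terminal N2. Both partners carry the same reacting unit as well: a terminal alkyne whose inner carbon C5 bears a methylene group and whose outer carbon C6 bears hydrogen. In both reactions N8-C5 forms and N2-C6 forms, and the new ring holds N8, N9, N2, C6 and C5.

What differs is one group on that methylene carbon. The alkynes are `FC(F)(F)OC[C:5]#[CH:6]`, the trifluoromethoxy member, and `FC[C:5]#[CH:6]`, the fluoro member. Neither group stands on an atom that gains a bond. Each is attached to the methylene carbon, and that carbon is bonded to C5, an atom that gains a bond to N8. C6 is bonded to C5 on the other side.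

This exchange opens three questions. How high is the barrier in each member? What do the two new bonds look like at each transition state? Where does each step end?

Take the barrier. Unless something else is named, an energy here is an electronic energy at ωB97M-V/def2-TZVP on geometries from B3LYP-D3(BJ)/def2-SVP in the gas phase and a barrier is counted from the separated molecules. With that one group exchanged, going from the trifluoromethoxy member to the fluoro member raises the barrier in electronic energy above the separated molecules at ωB97M-V/def2-TZVP//B3LYP-D3(BJ)/def2-SVP in the gas phase by 1.1 kcal/mol, from 14.1 kcal/mol to 15.2 kcal/mol.

Now the transition states, starting at C5, the atom next to the methylene carbon that carries the group. The new bond there is N8-C5, and its counterpart at the other end of the alkyne is N2-C6. How long is each in the trifluoromethoxy member? N2-C6 at the transition state of the trifluoromethoxy member, 2.09 Å, is shorter than N8-C5, 2.24 Å. Turning to the fluoro member, N8-C5 at the transition state of the fluoro member, 2.24 Å, is longer than N2-C6, 2.09 Å.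

How far has each bond come on its way from the separated molecules to the ring? The bond orders are of Wiberg's kind, in the IAO basis, at B3LYP-D3(BJ)/def2-SVP. Set side by side on these distances and orders, the two members are about the same in the N8-C5 distance, the N2-C6 distance, the share of its change in bond order that N8-C5 has made and the share of its change in bond order that N2-C6 has made, all at the transition state.

And where on the path does each saddle point stand? In the calculation, the transition state is early in both members.

Each path ends at the closed ring, `Fc1c(F)c(F)c(-[n:8]2[n:9][n:2][cH:6][c:5]2COC(F)(F)F)c(F)c1F` for the trifluoromethoxy member and `FC[c:5]1[cH:6][n:2][n:9][n:8]1-c1c(F)c(F)c(F)c(F)c1F` for the fluoro member, with the group still on the methylene carbon at C5. What reaction energy does each member come to? The reaction energy in electronic energy between the separate, relaxed molecules of the two sides at ωB97M-V/def2-TZVP//B3LYP-D3(BJ)/def2-SVP in the gas phase for the fluoro member, -72.3 kcal/mol, is higher than that for the trifluoromethoxy member, -73.9 kcal/mol.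

One question about the barriers stays open: how do they stand with the method that produced the geometries? The barrier in electronic energy above the separated molecules at B3LYP-D3(BJ)/def2-SVP in the gas phase for the trifluoromethoxy member, 7.4 kcal/mol, and that for the fluoro member, 8.4 kcal/mol, are about the same.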